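What can be read off the drawings? In `[CH2:1]=[N+:5]([O-:8])CC` an ethyl group sits on N5, and in `C=[N+]([O-])c1ccccc1` a phenyl group sits on that same atom. Everything else is shared, including the alkene `[CH2:2]=[C:6](C#N)C#N`, whose C6 carries two cyano groups and whose C2 is a methylene end. The full change for the ethyl case is `CC[N+:5](=[CH2:1])[O-:8].N#C[C:6](C#N)=[CH2:2]>>CC[N:5]1[CH2:1][CH2:2][C:6](C#N)(C#N)[O:8]1`. C1-C2 and O8-C6 are the new bonds, and C1-N5 and C2-C6 each drop to a single bond. N5 itself forms no new bond; it is joined directly to C1 and to O8, which each form one.

What should the swap do to the barrier? The forecaster reasoned that the ethyl group would push up the filled orbital of the nitrone that attacks the alkene. The forecaster thought that the ethyl group would cost nothing when N5 bends. The forecaster reasoned that the phenyl group would spread that orbital into its ring and lower it, but was mistaken about the spreading: the orbital lies mainly on O8 and C1, with a near-node at N5, so little of it reaches the ring. On that premise, the forecaster argued that this conjugation would also steady the flat reactant and would be partly given up as N5 bends on the way to the transition state. The forecaster concluded that the ethyl member should have the lower barrier, and it thought that a definite gap would separate the two.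

What follows is electronic energy at ωB97M-V/def2-TZVP on geometries from B3LYP-D3(BJ)/def2-SVP in the gas phase wherever nothing else is named, with each barrier counted from the separated molecules. The blind forecast that the ethyl member would have the lower barrier does not hold: the barrier in electronic energy above the separated molecules at ωB97M-V/def2-TZVP//B3LYP-D3(BJ)/def2-SVP in the gas phase for the phenyl member, 1.5 kcal/mol, is lower than that for the ethyl member, 4.2 kcal/mol. How wide is the gap between the two? The barrier in electronic energy above the separated molecules at ωB97M-V/def2-TZVP//B3LYP-D3(BJ)/def2-SVP in the gas phase of the phenyl member lies 2.7 kcal/mol below that of the ethyl member. As to the size of that difference, the blind forecast of 2.5 kcal/mol for the gap by which the ethyl member would lie below the other, both barriers taken in electronic energy above the separated molecules at ωB97M-V/def2-TZVP//B3LYP-D3(BJ)/def2-SVP in the gas phase, came out 5.2 kcal/mol too large.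

What has to be known next is where the two transition states stand. The bond orders are of Wiberg's kind, in the IAO basis and the charges are IAO charges, at B3LYP-D3(BJ)/def2-SVP. The transition state is early in both members. Which of the two new bonds has come further in each member? C1-C2 is further along than O8-C6 at the transition state of the ethyl member, and at the transition state of the phenyl member, O8-C6 is less advanced than C1-C2. Do the shares of bond change and the carbon charges tell the members apart? The two members are about the same in the share of its change in bond order that C1-C2 has made, the share of its change in bond order that O8-C6 has made, the charge on C1, the charge on C2 and the charge on C6, all at the transition state. And O8, bonded to N5? The optimised structures carry O8 with a charge of -0.37 e at the transition state of the ethyl member and O8 with a charge of -0.39 e at the transition state of the phenyl member.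

Where does each step end? The reaction energy in electronic energy between the separate, relaxed molecules of the two sides at ωB97M-V/def2-TZVP//B3LYP-D3(BJ)/def2-SVP in the gas phase for the phenyl member, -32.5 kcal/mol, is lower than that for the ethyl member, -29.4 kcal/mol. The method behind the energies is the last thing to question. The barrier in electronic energy above the separated molecules at B3LYP-D3(BJ)/def2-SVP in the gas phase for the phenyl member, -5.9 kcal/mol, is lower than that for the ethyl member, -3.0 kcal/mol.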